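`COC(=O)[N:5]=[N+:8]=[N-:1].Fc1c(F)c(F)c([C:3]#[CH:6])c(F)c1F`

Look first at what sits on the reacting atoms. The azide nitrogen N5 carries the ester group, and N1 stands bare at the other end of the azide chain. The alkyne carbon C3 carries the pentafluorophenyl ring, and C6, the end of the alkyne, carries a hydrogen. The reaction as drawn is `COC(=O)[N:5]=[N+:8]=[N-:1].Fc1c(F)c(F)c([C:3]#[CH:6])c(F)c1F>>COC(=O)[n:5]1[n:8][n:1][c:3](-c2c(F)c(F)c(F)c(F)c2F)[cH:6]1`. The step drawn here, read from left to right, is a 1,3-dipolar cycloaddition of an azide to an alkyne. Two bonds form, N5-C6 and N1-C3. The product has a new five-membered ring of three nitrogens and two carbons.

From these structures, the ester group on N5 should pull electron density out of the azide, and the pentafluorophenyl ring on C3 should pull density out of the alkyne. The forecaster reasoned that two electron-poor partners would be a poor match for each other. The forecaster expected the barrier to sit slightly above that of a plain alkyl azide with phenylacetylene. The forecaster reasoned that turning a triple bond and an azide into an aromatic ring should be strongly exothermic. The forecaster thought that the aryl ring and the ester group would add some stabilization.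

To put a figure on the climb, unless something else is named, an energy here is an electronic energy at ωB97M-V/def2-TZVP on geometries from B3LYP-D3(BJ)/def2-SVP in the gas phase and a barrier is counted from the separated molecules. Counted this way, the calculation arrives at a 21.1 kcal/mol barrier above the separated molecules, in electronic energy at ωB97M-V/def2-TZVP//B3LYP-D3(BJ)/def2-SVP in the gas phase. The blind forecast of 23.0 kcal/mol for the barrier in electronic energy above the separated molecules at ωB97M-V/def2-TZVP//B3LYP-D3(BJ)/def2-SVP in the gas phase came out 1.9 kcal/mol too high, which counts as a hit.

A barrier needs a starting point, and this one has two on offer. The two molecules can stand apart, or they can first form a complex. Seen from the complex, the climb comes to a 27.4 kcal/mol barrier above the complex of the two partners, in electronic energy at ωB97M-V/def2-TZVP//B3LYP-D3(BJ)/def2-SVP in the gas phase. The geometry's own method allows the same comparison of the two zeros. Counted from the complex of the two partners the barrier in electronic energy at B3LYP-D3(BJ)/def2-SVP in the gas phase is 9.6 kcal/mol higher than counted from the separated molecules. The depth of the complex is no sharp number here: in a double-zeta basis close partners borrow each other's basis functions, and that lowers both the complex and the transition state by a few kcal/mol against the separated molecules.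

Now keep the atoms where they are and change only the method. Side by side, with the saddle point and the minima on both sides kept as optimised at B3LYP-D3(BJ)/def2-SVP, the barrier in electronic energy above the separated molecules in the gas phase comes to 14.5 kcal/mol at B3LYP-D3(BJ)/def2-SVP, 20.9 kcal/mol at M06-2X/6-311+G(d,p), 19.2 kcal/mol at M06-2X/6-31G(d) and 21.1 kcal/mol at ωB97M-V/def2-TZVP. Two of those steps are worth spelling out. From B3LYP-D3(BJ)/def2-SVP to M06-2X/6-311+G(d,p)//B3LYP-D3(BJ)/def2-SVP the barrier, counted from the separated molecules, rises by 6.4 kcal/mol; both barriers are in electronic energy in the gas phase. With the other basis set, from B3LYP-D3(BJ)/def2-SVP to M06-2X/6-31G(d)//B3LYP-D3(BJ)/def2-SVP the barrier, counted from the separated molecules, rises by 4.7 kcal/mol; both barriers are in electronic energy in the gas phase.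

Solvent comes last: the calculation has two solvents, each in two continuum models. Take the first solvent: going from the gas phase to a conductor-like polarizable continuum model of acetonitrile at B3LYP-D3(BJ)/def2-SVP, in electronic energy, raises the barrier, counted from the separated molecules, by 2.1 kcal/mol. Its other model comes next: going from the gas phase to the SMD (solvation model based on density) continuum model of acetonitrile at B3LYP-D3(BJ)/def2-SVP, in electronic energy, moves the barrier, counted from the separated molecules, by 0.7 kcal/mol: the two values count as about the same. Now the second solvent: going from the gas phase to a conductor-like polarizable continuum model of toluene at B3LYP-D3(BJ)/def2-SVP, in electronic energy, raises the barrier, counted from the separated molecules, by 1.2 kcal/mol. Its other model closes the series: going from the gas phase to the SMD (solvation model based on density) continuum model of toluene at B3LYP-D3(BJ)/def2-SVP, in electronic energy, moves the barrier, counted from the separated molecules, by 0.3 kcal/mol: the two values count as about the same.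

Where does the step lead? The path ends with a -58.9 kcal/mol reaction energy between the minima at the two ends of the path, in electronic energy at ωB97M-V/def2-TZVP//B3LYP-D3(BJ)/def2-SVP in the gas phase. The geometry's own method has a -56.7 kcal/mol reaction energy between the minima at the two ends of the path, in electronic energy at B3LYP-D3(BJ)/def2-SVP in the gas phase. The separate molecules give a -66.5 kcal/mol reaction energy between the separate, relaxed molecules of the two sides, in electronic energy at ωB97M-V/def2-TZVP//B3LYP-D3(BJ)/def2-SVP in the gas phase. The blind forecast of -60.0 kcal/mol for the reaction energy in electronic energy between the separate, relaxed molecules of the two sides at ωB97M-V/def2-TZVP//B3LYP-D3(BJ)/def2-SVP in the gas phase came out 6.5 kcal/mol too high.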